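Question: what barrier does the step `C[N:2](C)[CH2:7][C@H:3](C)[O:4]N>>C[N:2](C)[C@H:3](C)[CH2:7][O:4]N` have in two kinds of calculation on one set of geometries, where does it stand among the steps of its class, and what is to be allowed for on a next step? In this step a carbon-nitrogen bond forms, a carbon-oxygen bond forms, a carbon-nitrogen bond breaks and a carbon-oxygen bond breaks; the steps of its class, steps that start from one molecule, taken from two public data sets and computed anew, all share this pattern of bonds between the same elements. In the steps of one class the same bonds change and the same ones share an atom; the members have at most 10 non-hydrogen atoms.

C7 is a methylene carbon, and it carries N2, the nitrogen of a dimethylamino group. N2 is a tertiary amine nitrogen with three carbon neighbours: two methyl carbons and C7. Next to C7 stands C3, a stereocentre with one hydrogen and a methyl group, and C3 carries O4. O4 has two neighbours, C3 and an unlabelled terminal amino nitrogen, and these two heteroatoms make up an aminooxy group. The reactant is an open propane chain with the dimethylamino group on an end carbon and the aminooxy group on the middle carbon, and no atom in it carries a formal charge. Four bonds change among the four labelled atoms: C7-N2 breaks and C3-O4 breaks, and C3-N2 forms and C7-O4 forms. At the saddle point the reacting atoms N2, C7, C3 and O4 form a ring of four atoms. The product is an isomer in which C3 now bears N2 and C7 now bears O4.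

Counted from the minimum at the reactant end of the path: electronic energies, gas phase, geometries from B3LYP-D3(BJ)/def2-SVP throughout. Between B3LYP-D3(BJ)/def2-SVP and ωB97M-V/def2-TZVP this step's barrier moves by +0.5 kcal/mol: from 83.2 kcal/mol to 83.7 kcal/mol. That move has a median of +1.4 kcal/mol in its class (107 steps computed alike) and runs from -1.9 kcal/mol to +6.9 kcal/mol in eight of ten: this step lies inside that span. A median move of +1.4 kcal/mol is less than the scatter around it: the allowance counts for more than the median; for a next step computed alike expect the barrier at ωB97M-V/def2-TZVP within 5.5 kcal/mol of its barrier at B3LYP-D3(BJ)/def2-SVP plus the class's median: it held in eight of ten or more of these steps. This step's own two misses: 0.5 kcal/mol with nothing added, 0.9 kcal/mol with the median added (84.6 kcal/mol against 83.7 kcal/mol); the second is within the allowance; on this step the median added makes the miss larger, not smaller. The 107 steps counted include this step.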